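The forecaster could see the drawn structures, the list of bonds that change, and the method to be used; no energy, no length and no geometry of the saddle point was on view. The starting materials are simple enough: partner A is `C[C:4]1(O)N[C:1]1=O`, which bears C1 and C4, and partner B is `[NH:9]=[C:2]=O`, which bears C2 and N9. Partner A is a three-membered ring in which C4 carries a methyl group and a hydroxyl group and C1 is the ring carbonyl carbon. The product `C[C:4]1(O)N[C:1](=O)[NH:9][C:2]1=O` is a five-membered ring. To get there, N9-C1 forms, C4-C2 forms, and C4-C1 breaks, so the nitrogen-carbon unit of partner B ends up slotted between the two ring carbons.

The forecaster reasoned that N9 was the nucleophilic end of its molecule and that C1 was a good electrophile. It expected the bond between these two atoms to be fairly short at the transition state. The forecaster thought that C4 would become a useful partner for C2 only once the old ring bond was loosening, and it expected that contact to be still long. On the barrier, the forecaster argued that breaking a carbon-carbon bond while disturbing a carbonyl group should be costly. It reasoned that opening the small ring should pay much of this back, and that the groups on C4 should steady the charge developing there. The forecaster judged partner B to be reactive and unhindered, and it expected a middling climb. The forecaster thought that a large release of energy and a heavy, uneven reshuffle of bonds should pull against each other, and it expected a transition state in the middle of the path.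

Now the optimised saddle point, where the reacting atoms form a ring of four atoms. The nitrogen end comes in close, with N9-C1 measuring 1.64 Å at the transition state. The forecast of 1.65 Å for N9-C1 was 0.01 Å too long, which counts as a hit. The carbon end of partner B stands off from the ring, with C4-C2 measuring 2.54 Å. On this distance, the forecast of 2.35 Å for C4-C2 was 0.19 Å too short. The old ring bond shows C4-C1 measuring 1.64 Å, against C4-C1 measuring 1.50 Å at the reactant end of the path.

Lengths are one gauge of the bonding, and bond orders are another; here charges are IAO charges and bond orders are Wiberg bond orders in the IAO basis, at B3LYP-D3(BJ)/def2-SVP. By that count, N9-C1 stands at 59% of its change in bond order at the transition state, while C4-C2 stands at 11% of its change in bond order. For the ring bond, C4-C1 stands at 27% of its change in bond order. Over the whole set, the three forming and breaking bonds have made 32% of their change in bond order on average. As to where the saddle point lies on the path, the blind forecast that the transition state would be central does not hold: the transition state is early.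

That leaves the energies, and a convention is needed: unless something else is named, an energy here is an electronic energy at ωB97M-V/def2-TZVP on geometries from B3LYP-D3(BJ)/def2-SVP in the gas phase, and a barrier is counted from the complex of the two partners. The end-to-end change is a reaction energy in electronic energy between the minima at the two ends of the path at ωB97M-V/def2-TZVP//B3LYP-D3(BJ)/def2-SVP in the gas phase that comes to -60.8 kcal/mol. Getting both molecules into shape has its price: the calculation asks for 40.0 kcal/mol of electronic energy to distort partner A into its transition-state shape at B3LYP-D3(BJ)/def2-SVP in the gas phase. Partner B needs 9.1 kcal/mol of electronic energy to distort partner B into its transition-state shape at B3LYP-D3(BJ)/def2-SVP in the gas phase. What comes back from their contact is an electronic interaction energy of -5.6 kcal/mol between the two distorted partners at the transition state at B3LYP-D3(BJ)/def2-SVP in the gas phase. The climb itself is a barrier in electronic energy above the complex of the two partners at ωB97M-V/def2-TZVP//B3LYP-D3(BJ)/def2-SVP in the gas phase that comes to 53.5 kcal/mol. The blind forecast of 28.0 kcal/mol for the barrier in electronic energy above the complex of the two partners at ωB97M-V/def2-TZVP//B3LYP-D3(BJ)/def2-SVP in the gas phase was 25.5 kcal/mol too low.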